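`CC[N:3]=[N+:9]=[N-:5].C[C:7]#[C:2]c1cccnc1>>CC[n:3]1[n:9][n:5][c:2](-c2cccnc2)[c:7]1C`

`C=C[N:3]=[N+:9]=[N-:5].C[C:7]#[C:2]c1cccnc1>>C=C[n:3]1[n:9][n:5][c:2](-c2cccnc2)[c:7]1C`

Read from left to right, both reactions drawn here are of one class: each is a 1,3-dipolar cycloaddition of an azide to an alkyne.

The ethyl member and the vinyl member share one alkyne, a pyridine ring carrying a methyl-capped triple bond: in C7-C2, C7 bears the methyl group and C2 bears the ring. The ring is attached at the carbon one atom removed from the ring nitrogen, and its own bonds stay as drawn. The other molecule in each member is an organic azide, a chain of three nitrogens, N3, N9 and N5, with the formal positive charge on the middle atom N9 and the formal negative charge on the end atom N5. In both members two bonds form: N3-C7 and N5-C2. No bond breaks as drawn. C7-C2, drawn triple in the alkyne, ends as a ring bond, and N3-N9 and N9-N5, each drawn double in the azide, end as ring bonds too. The one group that is changed sits on N3, an atom that gains a bond: an ethyl group in the ethyl member, and in the vinyl member a vinyl group, its carbon-carbon double bond attached directly to N3. Each product is a triazole, a ring of five atoms: N3, N9, N5, C2 and C7. It carries the methyl group on C7, the pyridine ring on C2, and the ethyl or vinyl group on N3.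

The geometries come from B3LYP-D3(BJ)/def2-SVP for both levels; electronic energy and the gas phase hold for every barrier here; no lower barrier is named where the two lie within 1.0 kcal/mol; the two barriers have one kind of zero: the separated molecules.

At M06-2X/def2-TZVP the barrier is 23.7 kcal/mol for the ethyl member and 24.8 kcal/mol for the vinyl member, a gap of 1.1 kcal/mol with the ethyl member as the lower.

The ethyl member comes to a barrier of 20.9 kcal/mol at ωB97M-V/def2-TZVP, the vinyl member to one of 21.9 kcal/mol; with 1.0 kcal/mol between the two, the barriers are too close to call.

The ethyl member's barrier moves by -2.8 kcal/mol from M06-2X/def2-TZVP to ωB97M-V/def2-TZVP, the vinyl member's by -2.9 kcal/mol; the gap between the two, counted as the vinyl member's barrier less the ethyl member's, changes from +1.1 kcal/mol to +1.0 kcal/mol, by 0.1 kcal/mol.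

Among 420 counted pairs that 327 reactions of the class form, a single barrier moves by a median of 2.6 kcal/mol, the gap of a pair by a median of 0.1 kcal/mol, signs left aside; eight of ten gaps keep within 0.3 kcal/mol; where the gap is called at M06-2X/def2-TZVP, in 229 pairs, the order holds at ωB97M-V/def2-TZVP in 217, turns in none and is too close to call in 12; this pair is one of those counted.

For a further pair of this class, carry the gap over from M06-2X/def2-TZVP to ωB97M-V/def2-TZVP unchanged and allow 0.3 kcal/mol, which covers eight cases of ten; a single barrier is another matter: its median move, 2.6 kcal/mol, is at least twice the gap's, 0.1 kcal/mol; what is counted is how the change of level carries through a pair, not the error of either level.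

The gap of this pair moves by 0.1 kcal/mol, which lies within the 0.3 kcal/mol of eight in ten; the order of the two is called at M06-2X/def2-TZVP and too close to call at ωB97M-V/def2-TZVP.

How often such an estimate holds was counted on some computed cases of the class; for further cases it may hold less often.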